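`C[Si](C)(C)O[C:3]1=[CH:8][CH2:5][O:9][C:2](=O)[CH2:4]1`

Which of the bonds among C2, C3, C4, C5, C8 and O9 have to be made or broken in `C[Si](C)(C)O[C:3]1=[CH:8][CH2:5][O:9][C:2](=O)[CH2:4]1>>C[Si](C)(C)O[C:3]([CH:8]=[CH2:5])=[CH2:4].O=[C:2]=[O:9]`?

The step drawn here, read from left to right, is a retro-hetero-Diels-Alder loss of carbon dioxide from a 3,6-dihydro-2-pyranone to a diene.

Two bonds have to break: C4-C2 and C5-O9. Both are ring bonds of the reactant, and both end at the same ring segment, the ester group that holds C2 and O9. No new bond joins atoms that were apart in the reactant. Every other change lies in a bond that is already there.

What, then, is the reactant? `C[Si](C)(C)O[C:3]1=[CH:8][CH2:5][O:9][C:2](=O)[CH2:4]1` is a six-membered ring, and going round it one meets C3, C8, C5, O9, C2 and C4. The ring has one carbon-carbon double bond, between C3 and C8. O9 is the ring oxygen of the ester group, and C2 is the carbonyl carbon of that group, with its carbonyl oxygen outside the ring. C4 is a methylene between C2 and C3, and C5 is a methylene between C8 and O9.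

What does the step bear at its reacting atoms? C3 carries a trimethylsilyloxy group, joined through its oxygen. This is the one substituent on the ring besides the carbonyl oxygen on C2. C8 carries a single hydrogen, C4 and C5 carry two hydrogens each, and C2 carries none. Thus the silicon group stands on an alkene carbon of the ring, next to the methylene C4 on one side and to C8 on the other.

Which fragment leaves? Once C4-C2 and C5-O9 are broken, C2 departs with O9 and with the carbonyl oxygen, as carbon dioxide, `O=[C:2]=[O:9]`. O9-C2 rises to a double bond in this molecule.

What remains behind? The four carbons C4, C3, C8 and C5 stay joined as an open chain, the diene `[CH2:5]=[CH:8][C:3](=[CH2:4])O[Si](C)(C)C`. C4-C3 rises to a double bond, C8-C5 rises to a double bond, and C3-C8 drops to a single bond. C4 and C5 are now the methylene ends of the diene, and the trimethylsilyloxy group is still on C3, one of its two inner carbons.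

Energies are electronic, at B3LYP-D3(BJ)/def2-SVP in the gas phase, counted from the minimum at the reactant end of the path; how far a bond has come means the share made of its change in Wiberg bond order between the path's two ends.

The step has a barrier of 27.9 kcal/mol and a reaction energy of -0.6 kcal/mol.

The saddle point has C4-C2 at 1.67 Å (bond order 0.74) and C5-O9 at 2.24 Å (bond order 0.25).

48%: so far, on the mean, the two breaking bonds have come at the saddle point; over 409 steps of the class, computed alike, the median is 53%, and the middle eight tenths run from 50% to 56%: this step lies under the lower end of that span.

Up to a reaction energy of -0.4 kcal/mol, their median, these steps make up the half with the lower reaction energies, with saddle points at a median of 53%; the other half at 54%: within a point of each other: in this class the two halves do not part; this step is of the half with the lower reaction energies.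

Three classes computed alike, in the order of their median reaction energies, each with that median and with the median of how far the bonds have come at its saddle points: a 1,3-dipolar cycloaddition of a nitrone to an alkyne, 223 steps: -43.3 kcal/mol, 31%; a loss of carbon dioxide from a beta-lactone ([2+2] cycloreversion to an alkene), 142 steps: -14.7 kcal/mol, 59%; this step's class, 409 steps: -0.4 kcal/mol, 53%.

In 0 of every 100 steps of this step's class the bond that stands in C4-C2's place is further along at the saddle point than the one in C5-O9's, in 100 the other way round; in 0 the two are level or no call can be made; in this step C5-O9 is the further along.

Eight of ten or more of the steps of this step's class keep within 3 points of its median; allow for as much on a next step of the class.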